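`C=C[C:7]#[N+:9][O-:8].CC(C)/[CH:1]=[CH:4]/[N+](=O)[O-]>>C=C[C:7]1=[N:9][O:8][C@H:4]([N+](=O)[O-])[C@H:1]1C(C)C`

`C=C[C:7]#[N+:9][O-:8].CC/[CH:1]=[CH:4]/[N+](=O)[O-]>>C=C[C:7]1=[N:9][O:8][C@@H:4]([N+](=O)[O-])[C@@H:1]1CC`

One class holds both reactions shown: taken from left to right as drawn, either one is a 1,3-dipolar cycloaddition of a nitrile oxide to an alkene.

The isopropyl member and the ethyl member share one nitrile oxide on the left-hand side: C7 carries a vinyl group and is triply bonded to N9, and the positively charged N9 is joined to the negatively charged O8. The other molecule on the left-hand side of each member is an alkene with the double bond C1-C4, and C4 carries a nitro group. The right-hand side of each member holds a single molecule, built around a five-membered ring of the atoms C7, N9, O8, C4 and C1. Two new bonds close this ring: C7-C1 forms and O8-C4 forms. C1-C4 drops to a single bond, C7-N9 is a double bond on the right-hand side, and the formal charges on N9 and O8 are gone. No pair of atoms bonded on the left-hand side is parted on the right-hand side. The one group that is changed is the alkyl group on C1: an isopropyl group in the isopropyl member, an ethyl group in the ethyl member. On each side this group sits directly on C1, an atom whose bonds change.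

Two reaction energies within 1.0 kcal/mol of each other are too close to call; otherwise the more negative one is named as the lower; both reaction energies are defined alike: the difference between the separate, relaxed molecules of the two sides, with the left-hand side subtracted; the structures of reactants and products were optimised once, at B3LYP-D3(BJ)/def2-SVP, and both levels use them; the four reaction energies are electronic energies, computed for the gas phase. For the reaction energy at B3LYP-D3(BJ)/def2-SVP the calculation returns -43.6 kcal/mol for the isopropyl member and -42.5 kcal/mol for the ethyl member; the isopropyl member's reaction energy is the lower of the two, by 1.1 kcal/mol. The isopropyl member's reaction energy at ωB97M-V/def2-TZVP amounts to -51.1 kcal/mol, the ethyl member's to -50.4 kcal/mol; with a difference of 0.7 kcal/mol no lower member is named. The difference, the ethyl member's reaction energy less the isopropyl member's, is what a formal exchange would cost or give: the ethyl member's reaction forwards together with the isopropyl member's backwards. The step from B3LYP-D3(BJ)/def2-SVP to ωB97M-V/def2-TZVP changes the reaction energy of the isopropyl member by -7.5 kcal/mol and that of the ethyl member by -7.9 kcal/mol; the difference between the two changes by 0.4 kcal/mol, from +1.1 kcal/mol to +0.7 kcal/mol. The count for this class covers 865 pairs built from 961 reactions: by size, reaction energies shift by 7.1 kcal/mol in the median and differences change by 0.5 kcal/mol; eight in ten differences change by no more than 1.1 kcal/mol; a lower member is named at B3LYP-D3(BJ)/def2-SVP in 624 pairs; at ωB97M-V/def2-TZVP that member stays lower in 542, gives way in none, and the call is too close in 82; this pair was itself counted. For one more pair from the class, the difference at B3LYP-D3(BJ)/def2-SVP is kept as the estimate at ωB97M-V/def2-TZVP, with 1.1 kcal/mol either way covering eight cases out of ten; the ranking is kept in 542 of 624 ranked pairs; the 0.5 kcal/mol of a difference compares with 7.1 kcal/mol for a reaction energy on its own: at least double; whether either level is right in itself, these counts do not say. The rule, applied to this pair, misses by 0.4 kcal/mol, within the 1.1 kcal/mol allowed; at B3LYP-D3(BJ)/def2-SVP the lower reaction energy belongs to the isopropyl member; at ωB97M-V/def2-TZVP the call is too close.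

How often such an estimate holds was counted on some computed cases of the class; for further cases it may hold less often.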